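Methoxymethyl member: `C=C/[CH:1]=[N+:7](/C)[CH2-:2].COC[C:5]#[CH:3]>>C=C[C@@H:1]1[N:7](C)[CH2:2][C:5](COC)=[CH:3]1`. Methoxy member: `C=C/[CH:1]=[N+:7](/C)[CH2-:2].CO[C:5]#[CH:3]>>C=C[C@H:1]1[N:7](C)[CH2:2][C:5](OC)=[CH:3]1`. The two reactions shown share their class: either one, taken from left to right as drawn, is a 1,3-dipolar cycloaddition of an azomethine ylide to an alkyne.

Same in both: the left-hand side holds one azomethine ylide, identical in the two members, with a vinyl group on C1, a methyl group on N7, a double bond between C1 and N7, a formal plus charge on N7 and a formal minus charge on C2. Its partner in each case is a terminal alkyne, with hydrogen on C3 and the varied group on C5. The right-hand side is a single molecule containing a ring of five atoms: C1, N7, C2, C5, C3. Two bonds form, C1-C3 and C2-C5. No bond breaks outright: C1-N7 drops to a single bond, C3-C5, a triple bond on the left-hand side, is a double bond on the right-hand side, and the formal charges on N7 and C2 are gone. The one change between the members is the group on C5. In the methoxy member, a methoxy group has its oxygen bonded straight to C5; in the methoxymethyl member, a methoxymethyl group has a methylene carbon on C5 and its oxygen one bond further off. On both sides of each reaction the group sits on C5, itself an atom whose bonds change.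

Neither kind of energy has structures of its own: structures and harmonic frequencies are those of B3LYP-D3(BJ)/def2-SVP; which member has the lower, that is the more negative, reaction energy is said only for differences above 1.0 kcal/mol; the four reaction energies are computed at B3LYP-D3(BJ)/def2-SVP for the gas phase; for both members the reaction energy is taken between the separate, relaxed molecules of the two sides, right-hand side less left-hand side; free energy is meant at 298.15 K, with each molecule as an ideal gas at 1 atm; both reactions join two molecules into one; the entropy lost with the free motion of two molecules enters only the free energy, with a plus sign. In electronic energy, -78.4 kcal/mol is computed as the reaction energy of the methoxymethyl member, -87.5 kcal/mol as that of the methoxy member; the difference comes to 9.1 kcal/mol, and the lower value belongs to the methoxy member. Taken in free energy, the reaction energy is -60.3 kcal/mol in the methoxymethyl member's case and -68.4 kcal/mol in the methoxy member's; the difference comes to 8.1 kcal/mol, and the lower value belongs to the methoxy member. On paper, the methoxy member's reaction forwards and the methoxymethyl member's backwards add up to an exchange, whose energy is the methoxy member's reaction energy less the methoxymethyl member's. The shifts from electronic energy to free energy are +18.1 kcal/mol (the methoxymethyl member) and +19.1 kcal/mol (the methoxy member); that takes the difference from -9.1 kcal/mol to -8.1 kcal/mol: a change of 1.0 kcal/mol. From 374 reactions of this class 545 pairs were formed and counted: by size, reaction energies shift by 17.7 kcal/mol in the median and differences change by 0.7 kcal/mol; eight in ten differences change by no more than 1.6 kcal/mol; a lower member is named in electronic energy in 468 pairs; in free energy that member stays lower in 429, gives way in none, and the call is too close in 39; this pair is part of that count. If the pair is a new one of this class, take the difference as it stands in electronic energy and use that value in free energy: eight pairs out of ten stay within 1.6 kcal/mol; in 429 of the 468 ranked pairs the lower member stays the same; for a single reaction energy the median shift is 17.7 kcal/mol, two times the difference's 0.7 kcal/mol or more; what is measured is the change of the kind of energy, not the error of the harmonic treatment. This pair: a change of 1.0 kcal/mol in the difference, within the 1.6 kcal/mol that covers eight pairs in ten; and the methoxy member keeps the lower reaction energy from electronic energy to free energy.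

How often such an estimate holds was counted on some computed cases of the class; for further cases it may hold less often.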